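`CC(=O)[N-:1][N+:2](C)=[CH2:7].CCC[CH:6]=[CH2:5]`

Two bonds have to be made in this step, C7-C6 and N1-C5; none has to be broken outright. C7-N2, drawn double in the ylide, drops to a single bond, and C6-C5, the double bond of the alkene, drops to a single bond as well. The two reactants are `CC(=O)[N-:1][N+:2](C)=[CH2:7]` and `CCC[CH:6]=[CH2:5]`, and the product is `CCC[C@@H:6]1[CH2:7][N:2](C)[N:1](C(C)=O)[CH2:5]1`. In the first reactant N1 carries the formal negative charge and an acetyl group, N2 carries the formal positive charge and a methyl group, and C7 is a terminal methylene carbon. In the second reactant C5 is the terminal methylene carbon and C6 bears the propyl chain. The drawn product is a saturated ring of five atoms with two adjacent nitrogen atoms, and the propyl group stands on a stereocentre. The transition state treated here is the endo one.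

The drawn structures leave several matters open. Where along the path does the transition state lie? How high is the barrier? Do the bond changes belong to one event, or does the path divide into parts? How far has each new bond come at a given place on the path?

The discussion needs two conventions. On the energies, what follows is electronic energy at B3LYP-D3(BJ)/def2-SVP in the gas phase wherever nothing else is named, with each barrier counted from the complex of the two partners. On the electronic descriptors, the bond orders are of Wiberg's kind, in the IAO basis and the charges are IAO charges.

The place to begin is on the reactant side of the summit, and the quantities to look at are the two distances between the partners' ends and the energy that goes with them. In the calculation, at 24% of the stretch of the path in which the bonds change the electronic energy at B3LYP-D3(BJ)/def2-SVP in the gas phase is 5.4 kcal/mol above the complex of the two partners, with C7-C6 at 2.56 Å (bond order 0.13), N1-C5 at 2.47 Å (0.12).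

The next thing to ask is where the energy maximum stands on this scale. The computed path has its answer: the transition state comes at 45% of the stretch of the path in which the bonds change. As a classification, judged by how far the bond changes have come, the transition state is early.

Just beyond the summit, the same two contacts deserve a second look, again with their bond orders beside the lengths. There, at 50% of the stretch of the path in which the bonds change the electronic energy at B3LYP-D3(BJ)/def2-SVP in the gas phase is 7.8 kcal/mol above the complex of the two partners, with C7-C6 at 2.16 Å (bond order 0.42), N1-C5 at 2.24 Å (0.34).

Each new bond can also be given a single marker on the path. For the carbon-carbon contact, C7-C6 is half changed at 54% of the stretch of the path in which the bonds change. For the nitrogen-carbon contact, N1-C5 is half changed at 62% of that stretch. These two markers are all that is offered on the individual bonds, and no sequence is claimed on their basis. On the form of the profile as a whole, along the path the bonds change in one stage.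

What remains is the height of the summit. The path itself has a barrier in electronic energy above the complex of the two partners at B3LYP-D3(BJ)/def2-SVP in the gas phase that comes to 8.1 kcal/mol. A single-point evaluation on the same geometries yields a barrier in electronic energy above the complex of the two partners at ωB97M-V/def2-TZVP//B3LYP-D3(BJ)/def2-SVP in the gas phase that comes to 12.3 kcal/mol.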